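What the forecaster could see was the structures, the bonds that change, the level and the medium; what it could not see was any number from the calculation. The step on the page is `Br/[CH:2]=[CH:10]/[CH:6]=[CH:5]\[CH:3]=[CH:9]/[CH3:4]>>Br[CH2:2]/[CH:10]=[CH:6]\[CH:5]=[CH:3]/[CH:9]=[CH2:4]`. The step drawn here, read from left to right, is a [1,7]-sigmatropic hydrogen shift.

Read the drawing from the methyl end. C4 is the methyl carbon and carries H4. C9 and C3 share the double bond next to it, C5 and C6 share the middle one, and C10 and C2 share the double bond that bears the bromine, which sits on C2. H4-C4 breaks and H4-C2 forms. C4-C9, C3-C5 and C6-C10 rise to double bonds, and C9-C3, C5-C6 and C10-C2 drop to single bonds. On the right of the arrow, C4 is a methylene end and C2 is a saturated carbon with the bromine and two hydrogens.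

The forecaster pictured the chain coiled like a helix, so that its two ends could meet. It reasoned that H4 would bridge C2 and C4 in a cyclic transition state. The forecaster judged that the groups would change this only mildly. At C4 it expected the new terminal double bond to be somewhat less stabilised than the old internal one. At C2 it expected the bromine to be slightly better off on a saturated carbon than on a vinyl carbon. The forecaster concluded that these two effects should roughly cancel. The forecaster inferred a central transition state. The two partial bonds to H4 should be close in length, with the forming bond H4-C2 very slightly the longer. The forecaster assumed that coiling the chain would cost some energy, and that the bromine would give little electronic help. It guessed its figure for the barrier from those two points.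

Start with the saddle point itself: the optimised structure has a single imaginary frequency of 1463i cm-1. On the leaving side, the methyl carbon starts with H4-C4 at 1.11 Å at the reactant end of the path. The saddle point has H4-C4 at 1.37 Å at the transition state. The forecast of 1.42 Å for H4-C4 proved 0.05 Å too long, which counts as a hit. The receiving side has H4-C2 at 1.36 Å, and the forecast of 1.44 Å for H4-C2 proved 0.08 Å too long, which counts as a hit. The path ends with H4-C2 at 1.10 Å at the product end of the path.

Now the bonding. The charges are IAO charges and the bond orders are of Wiberg's kind, in the IAO basis, at B3LYP-D3(BJ)/def2-SVP. The two bonds to H4 show a bond order of 0.46 for H4-C2 at the transition state and a bond order of 0.45 for H4-C4. Along the chain the transition state has a bond order of 1.37 for C4-C9, a bond order of 1.43 for C3-C5 and a bond order of 1.47 for C6-C10. The neighbouring chain bonds come to a bond order of 1.44 for C9-C3, a bond order of 1.40 for C5-C6 and a bond order of 1.33 for C10-C2. For the new bond, H4-C2 has covered 49% of the way to its product bond order, and for the old one, H4-C4 has covered 52% of the way to its product bond order. The two forming and breaking bonds have made 51% of their change in bond order on average.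

On the look of the transition state, the blind forecast that the transition state would be central holds: the transition state is central. At the transition state, H4-C4 and H4-C2 are about equally far along. In distance, H4-C2 at the transition state, 1.36 Å, and H4-C4, 1.37 Å, are about the same. Of the stretching of the two forming and breaking bonds in the imaginary mode, H4-C2 makes up 50%. Along the path the bonds change in one stage.

Charges at the reacting atoms come next. The migrating atom appears as H4 with a charge of 0.14 e at the reactant end of the path and H4 with a charge of 0.16 e at the transition state. The methyl carbon appears as C4 with a charge of -0.39 e at the reactant end of the path and C4 with a charge of -0.33 e at the transition state. The bromine-bearing carbon appears as C2 with a charge of -0.20 e at the reactant end of the path and C2 with a charge of -0.24 e at the transition state.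

That leaves the height of the climb. What follows is free energy (low modes after Grimme, 1 M) at ωB97M-V/def2-TZVP on geometries from B3LYP-D3(BJ)/def2-SVP in the gas phase, with each barrier counted from the reactant at its lowest located minimum, wherever nothing else is named. For the overall step the calculation gives a reaction energy that comes to 1.4 kcal/mol between the reactant and the product, each at its lowest located minimum, in free energy (low modes after Grimme, 1 M) at ωB97M-V/def2-TZVP//B3LYP-D3(BJ)/def2-SVP in the gas phase. The climb to the transition state is a barrier that comes to 28.3 kcal/mol above the reactant at its lowest located minimum, in free energy (low modes after Grimme, 1 M) at ωB97M-V/def2-TZVP//B3LYP-D3(BJ)/def2-SVP in the gas phase. The blind forecast of 25.0 kcal/mol for the barrier in free energy (low modes after Grimme, 1 M) above the reactant at its lowest located minimum at ωB97M-V/def2-TZVP//B3LYP-D3(BJ)/def2-SVP in the gas phase proved 3.3 kcal/mol too low.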